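`O=[S@:9]1[O:2][CH2:8][CH:4]=[CH:1][C@H:3]1c1cccc(Cl)c1`

Notes to self on this step. C3 carries one hydrogen and a benzene ring with chlorine meta to the point of attachment, and it is bonded to S9 and C1. S9 bears an exocyclic oxygen and is also bonded to the ring oxygen O2. O2 is bonded to C8, a methylene carbon, and C8 is bonded to C4, which shares a double bond with C1.

The step as drawn: `O=[S@:9]1[O:2][CH2:8][CH:4]=[CH:1][C@H:3]1c1cccc(Cl)c1>>O=[S:9]=[O:2].Clc1cccc(/[CH:3]=[CH:1]/[CH:4]=[CH2:8])c1`.

As drawn, from left to right, this step is a retro-hetero-Diels-Alder loss of sulfur dioxide from a sultine to a diene.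

The left side is one molecule, a six-membered ring of S9, O2, C8, C4, C1 and C3. The right side is two molecules: sulfur dioxide, made of S9, O2 and the exocyclic oxygen, and an open-chain diene running C3, C1, C4, C8, with the aryl ring on C3 and a methylene end at C8. Two bonds break: C3-S9 is lost, and C8-O2 is lost. Every new double bond links a pair of atoms already bonded in the ring. C3-C1 rises to a double bond, C4-C8 rises to a double bond, and O2-S9 rises to a double bond. C1-C4 drops to a single bond. The C3-C1 double bond is drawn trans, with the aryl ring on C3 opposite C4 on C1. The stereocentres drawn at C3 and S9 are gone on the product side.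

Both levels are run on one set of geometries, from B3LYP-D3(BJ)/def2-SVP; a reaction energy is the difference between the separate, relaxed molecules of the two sides; the energies are electronic, in the gas phase. This step's reaction energy reads 11.7 kcal/mol at B3LYP-D3(BJ)/def2-SVP and 0.3 kcal/mol at B3LYP-D3(BJ)/def2-TZVP: the reaction energy shifts by -11.4 kcal/mol. For this class (326 counted steps), the median shift is -10.8 kcal/mol, with eight of ten between -11.6 kcal/mol and -10.1 kcal/mol; this step, one of those counted, lies inside that span. As to a further step of the class, the reaction energy at B3LYP-D3(BJ)/def2-TZVP is estimated as the one at B3LYP-D3(BJ)/def2-SVP less 10.8 kcal/mol, give or take 0.8 kcal/mol (how far the span above reaches from its median); that margin is on the change of level alone. This step by the rule: 11.7 kcal/mol less 10.8 kcal/mol comes to 0.9 kcal/mol; the calculation at B3LYP-D3(BJ)/def2-TZVP has 0.3 kcal/mol, a gap of 0.6 kcal/mol, inside the margin.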